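The ring of five atoms in which the bonds change is spread over two molecules at the start, and the drawing labels each of them: `C=CC[N:8]=[N+:1]=[N-:4].Fc1cccc([C:7]#[CH:2])c1>>C=CC[n:8]1[n:1][n:4][c:7](-c2cccc(F)c2)[cH:2]1`. As drawn, from left to right, this step is a 1,3-dipolar cycloaddition of an azide to an alkyne.

The left side holds two separate molecules. One is allyl azide, `C=CC[N:8]=[N+:1]=[N-:4]`, an allyl group ending in the chain of three nitrogens N8, N1 and N4. N8 is the nitrogen attached to the allyl group, N1 is the middle one, and N4 is the free end of the chain. The other is `[CH:2]#[C:7]c1cccc(F)c1`, a benzene ring with a fluorine and, meta to it, an alkyne. C7 is the alkyne carbon attached to the benzene ring, and C2 is the terminal alkyne carbon. The right side holds one molecule, `C=CCn1cc(-c2cccc(F)c2)nn1`, built on a five-membered triazole ring.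

Two bonds form. N8-C2 is a new bond from the allyl-bearing nitrogen to the terminal alkyne carbon, and N4-C7 is a new bond from the free end of the nitrogen chain to the aryl-bearing carbon. The triple bond C2-C7 and the double bonds N8-N1 and N1-N4 on the left are all drawn as ring bonds on the right. The azide has a formal plus charge on N1 and a formal minus charge on N4, and the product is drawn with neither. In the product ring, C2 stands between N8 and C7. At the reacting atoms, N8 carries the allyl group, C7 the fluorophenyl ring and C2 one hydrogen, while N1 and N4 are bare nitrogens.

The class is one in which two molecules become one; geometries, harmonic frequencies and energies are all computed at B3LYP-D3(BJ)/def2-SVP in the gas phase; both reaction energies are taken between the separate, relaxed molecules of the two sides, the reactant side's energy being taken off the product side's. This step has an electronic reaction energy of -76.4 kcal/mol; with zero-point energy it stands at -71.6 kcal/mol: a correction of +4.8 kcal/mol. The correction is a change in zero-point energy, the energy that every vibration keeps even at absolute zero: two molecules end as one, so free motion has turned into further vibrations, and the product side holds more zero-point energy. Whatever the class, over 22,029 computed steps in which two molecules become one, the largest with 28 non-hydrogen atoms, the corrections centre on a median of +4.5 kcal/mol, with four in five between +3.4 kcal/mol and +5.6 kcal/mol; where no class is known, add 4.5 kcal/mol to the electronic reaction energy and keep a margin of 1.1 kcal/mol. That margin comes from the classes counted, most of them cycloadditions, and holds less often outside them. Within the class, over 427 counted steps, the correction has its median at +4.9 kcal/mol; +4.3 kcal/mol to +5.3 kcal/mol holds four of five; this step's own correction lies inside that range. The class's rule gives a further step's reaction energy with zero-point energy as its electronic reaction energy plus 4.9 kcal/mol, give or take 0.6 kcal/mol, as far as that range reaches from the median; neither margin says how accurate a reaction energy is at this level: each measures the spread of the correction. On this step the coarser rule gives -71.9 kcal/mol against -71.6 kcal/mol computed: 0.3 kcal/mol apart, inside the coarser rule's margin of 1.1 kcal/mol. By the class's median, -76.4 kcal/mol plus 4.9 kcal/mol, the estimate for this step is -71.5 kcal/mol: a gap of 0.1 kcal/mol to the computed -71.6 kcal/mol, inside the class's margin of 0.6 kcal/mol; on this step the class's rule is the closer of the two.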